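`[RhH:1]<-1(<-[CH:2]([C@]2(O)[C@@H](O[C@@H]([C@H]2O)CO)n2c3ncnc(N)c3nc2)=[CH2:6]1)(<-[C-:4]#[O+])(<-[P](C(C)C)(C(C)C)C(C)C)<-[C-:3]#[O+]`

Next to the metal, Rh1 holds the hydride H1 and the side-on alkene C2-C6, whose inner carbon C2 is bonded to a ring carbon of the five-membered sugar. That ring carbon also bears a hydroxyl group, and the sugar carries adenine, a second hydroxyl group and a hydroxymethyl group. The step is drawn here from start to end: `[RhH:1]<-1(<-[CH:2]([C@]2(O)[C@@H](O[C@@H]([C@H]2O)CO)n2c3ncnc(N)c3nc2)=[CH2:6]1)(<-[C-:4]#[O+])(<-[P](C(C)C)(C(C)C)C(C)C)<-[C-:3]#[O+]>>[Rh:1](<-[C-:4]#[O+])(<-[P](C(C)C)(C(C)C)C(C)C)(<-[C-:3]#[O+])[C@@H:2]([CH3:6])[C@]1(O)[C@H](n2cnc3c(N)ncnc23)O[C@@H]([C@H]1O)CO`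

At the start Rh1 carries triisopropylphosphine and two carbon monoxide ligands. In kind, the step is an insertion of an alkene into a rhodium-hydrogen bond that gives the branched alkyl. By the drawing, C6-H1 forms, and Rh1-H1 and Rh1-C6 break. After the step, C2 is bonded to Rh1 as an alkyl carbon and C6 is a methyl carbon on C2, while the sugar and adenine stay intact in the drawing. OrbMol v2 (a neural network potential) provided energies and coordinates. At the start the alkene lies across the line from Rh1 to H1, so its turn is part of the climb. Forms with the ligands rearranged were not computed.

The forecaster saw the structures, the kind of step and a remark on the starting form, and no number. It reasoned that the large phosphine and the tertiary sugar carbon on C2 held the alkene weakly and under some strain, and that the alkene had first to turn into the plane of the Rh1-H1 bond, giving up its best back-donation and pushing its substituted end towards the neighbouring ligands. It judged that the hydride then moved to C6 while the metal stayed on crowded C2, beside a fully substituted ring carbon, which it thought raised the barrier above that of a simple linear insertion. Against this it weighed the polarised, electron-rich hydride and the compact motion, which it believed kept the step easy. For the product, it set the new carbon-hydrogen bond against the lost alkene hold and metal-hydride bond, allowed for some relief of crowding or a weak contact from a nearby hydroxyl group, and still judged the step slightly uphill. It pictured the saddle point as fairly late in hydride transfer, with the hydrogen tightly held and its bond to the metal stretched only modestly.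

OrbMol v2 aims to copy ωB97M-V/def2-TZVPD; a small network trained at that level on similar steps corrected its electronic energies. The energies come first. The measure is gas-phase electronic energy, from the starting minimum. The step requires a climb of 14.3 kcal/mol to the saddle point. One starting conformer lies behind the barrier. On the barrier the forecaster said 15.0 kcal/mol, which is 0.7 kcal/mol too high. The step ends 3.7 kcal/mol below its start, with an activation barrier of 18.0 kcal/mol for the way back. The guess for end minus start, 3.0 kcal/mol, proved 6.7 kcal/mol too high. Zero-point energy is left out of the electronic energies, while a hydrogen moves in this step.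

The geometry follows, beginning with the moving hydrogen. Before the step Rh1-H1 is 1.57 Å, at the saddle point 1.62 Å, and on Rh1-H1 in the transition structure the forecaster named 1.67 Å, which is 0.05 Å too long. At the saddle point C6-H1 is 1.62 Å, after the step 1.09 Å, and for C6-H1 at the transition state the guess, 1.62 Å, equals what was computed. Rh1-C6 is 2.23 Å in the transition state. Before the step C2-C6 is 1.40 Å, at the transition state 1.44 Å, after the step 1.54 Å. At the saddle point the angle C2-Rh1-H1 comes to 77°, and the angle Rh1-H1-C6 is 87° at the saddle point. The carbonyl carbons C3 and C4 stay bonded to Rh1 throughout. Rh1-C4 moves from 1.94 Å before the step to 1.96 Å at the transition state and to 1.90 Å after the step, and before the step Rh1-C3 is 1.93 Å, at the saddle point 1.90 Å. The remaining steps of the cycle were not computed.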